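How high is the barrier when two aromatic rings joined by a single bond turn against each other, and does that height differ between two related molecules? The answer begins at the drawings: `[cH:8]1ccc[c:7]([c:9]1-[c:4]1[c:5](ccc([cH:3]1)[C@@H](OCc1ccc(c(c1)F)C(F)(F)F)c1cncn1C)[C:2]#N)C([F:10])(F)F`, case A, and `[O:13](CC)[c:19]1ccc[cH:18][c:14]1-[c:20]1[cH:16]c(-c2cscc2)[nH]c([c:12]1[C:17]#N)=O`, case B. In case A, C4 and C9 each belong to a benzene ring, and the ring of C4 also holds a carbon that bears a methylimidazole ring and a benzyl ether. In case B, C20 belongs to a pyridone ring that also holds a thiophene ring, and C14 belongs to a benzene ring. Each shows a rotation about the bond between two aromatic rings, through the flat form. Alike in both drawings is the pattern at the moving bond: each ring offers one substituent and one hydrogen beside it. The origin of the geometries and energies is a neural network potential named OrbMol v2. The differences lie in the ring that holds the cyano group and in the substituent on its partner ring.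

A turn of this kind sets the edges of the two rings against each other, atom by atom, and the drawing names the atoms to watch. Next to the axis of case A, C5 bears a cyano group, C3 bears a hydrogen, C7 bears a trifluoromethyl group and C8 bears a hydrogen. Going through the plane brings C5 of case A past C8 and C3 past C7. Here C2 is the carbon of the cyano group, H8 sits on C8, H3 sits on C3, and F10 belongs to the trifluoromethyl group on C7. At the saddle point the twist of one ring against the other of case A comes to 7°; it is about 65° in the form it leaves and about 75° in the form it reaches. At the saddle point, where C5 of case A meets C8, C2···H8 is down to 2.04 Å. On the edge where C3 of case A faces C7, the closest contact at the transition state is H3···F10 at 2.06 Å. C4-C9 of case A is 1.49 Å in the form it leaves, 1.51 Å at the transition state and 1.49 Å in the form it reaches. The angle C3-C4-C9 of case A moves from 121° through 122° in the transition state to 121°. Gas-phase electronic energy is meant, counted from the starting minimum. The calculation gives a barrier of 16.3 kcal/mol for case A, and 12.9 kcal/mol for the reverse step of case A stands beside it. One starting conformer of each molecule was followed. The second minimum of case A sits 3.4 kcal/mol above the first. The potential was fitted to ωB97M-V in def2-TZVPD.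

The same reading applies to the second drawing. Around C14-C20 of case B, C12 bears a cyano group, C16 bears a hydrogen, C19 bears an ether oxygen and C18 bears a hydrogen. In the flat form of case B C19 lines up with C16, and C18 with C12. In this molecule O13 carries an ethyl group, C17 is the carbon of the cyano group, H16 sits on C16, and H18 sits on C18. The twist of one ring against the other of case B reads 0° at the saddle, against about 55° in the form it leaves and about 55° in the form it reaches. On the edge where C19 of case B faces C16, the closest contact at the saddle point is O13···H16 at 1.93 Å. On the edge where C18 of case B faces C12, the closest contact at the saddle point is H18···C17 at 2.06 Å. C14-C20 of case B is 1.48 Å in the form it leaves, 1.50 Å at the transition state and 1.48 Å in the form it reaches. The angle C19-C14-C20 of case B is 120° in the form it leaves, 125° at the saddle point and 120° in the form it reaches. The energy profile carries a 10.2 kcal/mol barrier for case B. The end of case B lies at 0.1 kcal/mol against the start, which counts as level. Each molecule has a single located saddle point here, and others may exist. Both values belong to the passage of the rings through their shared plane. The barrier of case A is 6.1 kcal/mol higher than that of case B. The drawings also part at a distance from the moving bond, in the imidazole and thiophene rings. These are different molecules, so a gap in barrier need not come from the axis alone.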